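`Cc1cc(-c2ccn3c(n2)c(-c2cnn(C)c2)[c:6]([NH:2][C:5]([CH3:3])=[O:4])[n:1]3)cc2c1C(=O)N([C@@H](C)C1CC1)C2`

We start at the bond C5-N2, the axis that turns in this molecule.

`Cc1cc(-c2ccn3c(n2)c(-c2cnn(C)c2)[c:6]([NH:2][C:5]([CH3:3])=[O:4])[n:1]3)cc2c1C(=O)N([C@@H](C)C1CC1)C2`

The step is a rotation around the bond from carbon to nitrogen in an N-aryl amide.

On one end of the axis we have C5, which carries O4 and the methyl carbon C3. On the other end we have N2, which carries H2 and C6. C6 belongs to a five-membered ring, where it is bonded to the ring nitrogen N1 and to a ring carbon bearing a pyrazole with a methyl group on nitrogen. That five-membered ring is fused to a six-membered ring with two nitrogens, one of them shared at the fusion. From that six-membered ring, a benzene ring extends the chain of rings, and it is fused in turn to a lactam whose nitrogen carries a cyclopropyl-substituted ethyl group. All of this rides on C6 as the axis turns.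

OrbMol v2 (a neural network potential) provided the coordinates and energies.

The drawing gives us identical bonds at both ends of the motion, and it leaves several questions on the board. Which group faces O4 at each end of the motion? Where do H2 and C6 point as they pass each other? Does the axis stretch during the turn? Does N2 stay in one plane with its three neighbours, or does it fold into a pyramid? Do C5-O4 and C5-C3 respond? Does the ring system also turn about N2-C6? What does the whole motion cost?

We take the ends first. H2 and C6 trade places: H2 is on the side of O4 at the outset, C6 at the finish. The torsion O4-C5-N2-H2 is about 0° at the outset, 73° at the top and about 175° at the finish.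

Now we follow the two groups on N2. At the top both groups on N2 lean toward O4, one on each face of the carbonyl plane. The torsion angle O4-C5-N2-C6 reads -60° at the top, against about 175° at the outset and about -5° at the finish.

We turn to the axis itself. At the outset C5-N2 is 1.39 Å, at the top 1.46 Å, at the finish 1.38 Å. The angle sum at N2 goes from 360° at the outset to about 345° at the top and to 360° at the finish.

We look at the neighbouring bonds. At the top C5-O4 reads 1.20 Å; it is 1.21 Å at the outset and 1.21 Å at the finish. C5-C3 goes from 1.50 Å through 1.50 Å at the top to 1.51 Å. The twist about N2-C6 (zero when flat) moves from about 15° through about 40° at the top to about 25°.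

We come to the energies.

The scale is gas-phase electronic energy, from the starting minimum.

The turn demands a climb of 14.3 kcal/mol to the saddle point.

The path was traced from a single initial conformer.

The end lies 3.1 kcal/mol above the start.

OrbMol v2 was built to copy ωB97M-V in def2-TZVPD.

We close the loop on the board with 11.2 kcal/mol for the reverse step.

Only one of the two ways over the top was followed.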